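`[H]/N=[CH:3]\[CH:5](C)[C:1](=O)[NH:2]C`

Which bonds have to be made and broken at N2, C1, C3 and C5? You can read them off the drawn step: `[H]/N=[CH:3]\[CH:5](C)[C:1](=O)[NH:2]C>>C[CH:5]=[C:1]=O.[H]/N=[CH:3]\[NH:2]C`. In this step a carbon-nitrogen bond forms, a carbon-carbon bond breaks, a carbon-nitrogen bond breaks and a carbon-carbon single bond becomes a double bond; the steps of its class, steps that start from one molecule, taken from two public data sets and computed anew, all share this pattern of bonds between the same elements. The sorting looks at the changing bonds and at which of them share an atom, at nothing beyond in the molecule; the members hold up to 10 non-hydrogen atoms.

What is the reactant, then? You are looking at one open-chain molecule, a secondary amide. Its nitrogen, N2, bears a methyl group and a hydrogen, and its carbonyl carbon, C1, is bonded to C5. What sits on C5? You find a methyl group, a hydrogen and C3. And what is C3? It is the carbon of an imine: it carries a hydrogen of its own and a double bond to an unlabelled nitrogen, and that nitrogen carries a hydrogen too.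

Now take the changes one by one. N2-C3 forms. C5-C3 breaks, and N2-C1 breaks in the same step. C5-C1 rises to a double bond. At the saddle point the reacting atoms N2, C1, C5 and C3 form a ring of four atoms.

What do you get? Two molecules stand on the right of the arrow. One is a ketene, in which C1 bears its oxygen and a double bond to C5, and C5 bears the methyl group and a hydrogen. The other is an amidine, in which C3 now bears N2.

Both barriers are electronic energies in the gas phase, counted from the minimum at the reactant end of the path, on geometries from B3LYP-D3(BJ)/def2-SVP. Between M06-2X/def2-TZVP and ωB97M-V/def2-TZVP this step's barrier moves by +1.3 kcal/mol: from 73.3 kcal/mol to 74.6 kcal/mol. Of its class 419 steps are computed alike: for them that move has a median of +0.1 kcal/mol, and eight of ten lie between -1.2 kcal/mol and +1.2 kcal/mol: this step lies over the upper end of that span. A small median move, +0.1 kcal/mol: the allowance is what to mind; the barrier at ωB97M-V/def2-TZVP of a next step computed alike is estimated by its barrier at M06-2X/def2-TZVP with the class's median added, give or take 1.3 kcal/mol: in the class itself that held for eight of ten or more of the steps. With nothing added this step's barrier at M06-2X/def2-TZVP lies 1.3 kcal/mol from the one at ωB97M-V/def2-TZVP; the class's median brings it to 73.4 kcal/mol, which is 1.2 kcal/mol off: within the allowance; the allowance is the longer of the span's two sides from the median, so a step beyond the end nearer the median can still lie within the allowance. This step is itself among the 419 steps counted.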